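`FC(F)(F)c1cccc([C:6]2=[CH:5][C@H:2]([SiH3:7])[CH:9]=[CH:8]2)c1`

At the reactant end of the path the silyl group, Si7, is bonded to C2, and C2 belongs to a five-membered ring of carbon atoms: C2, C5, C6, C8 and C9. The reaction as drawn is `FC(F)(F)c1cccc([C:6]2=[CH:5][C@H:2]([SiH3:7])[CH:9]=[CH:8]2)c1>>FC(F)(F)c1cccc([C:6]2=[CH:8][C@@H:9]([SiH3:7])[CH:2]=[CH:5]2)c1`. As drawn, from left to right, this step is a [1,5]-sigmatropic shift of a silyl group around a cyclopentadiene ring.

Trust only what the drawing shows, and read the two sides atom by atom. On the left, C2 carries Si7 and one hydrogen. Double bonds join C6 to C5 and C9 to C8. C6 carries an aryl ring with a trifluoromethyl group, on both sides of the arrow, and C6 is bonded to neither C2 nor C9. On the right, Si7 is bonded to C9, C9 carries one hydrogen, and the double bonds join C2 to C5 and C6 to C8. So Si7-C9 forms and Si7-C2 breaks. C2-C5 and C8-C6 each rise to a double bond, and C9-C8 and C6-C5 each drop to a single bond. C2 and C9 are neighbours in the ring, so Si7 passes between two adjacent carbons.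

Two conventions come first. The level is B3LYP-D3(BJ)/def2-SVP in the gas phase and the energies are given in electronic energy, unless something else is named; a barrier is counted from the minimum at the reactant end of the path. The bond orders are of Wiberg's kind, in the IAO basis.

Where, then, does the transition state lie on the way from C2 to C9? The transition state comes at 50% of the stretch of the path in which the bonds change. And how far have the bond changes come at that point? Judged by how far the bond changes have come at the transition state, 50% on average (under 40% early, over 60% late), the transition state is central; the per cent of the stretch says where it lies on the way, which is another measure. The path runs in one stage.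

Look at Si7 itself. How far does it stand from C9 and from C2 at the top, and what bond order does each contact carry? At 50% of the stretch of the path in which the bonds change the electronic energy at B3LYP-D3(BJ)/def2-SVP in the gas phase is 14.2 kcal/mol above the minimum at the reactant end of the path, with Si7-C9 at 2.16 Å (bond order 0.43), Si7-C2 at 2.16 Å (0.42). What barrier does that make? The calculation finds a 14.2 kcal/mol barrier in electronic energy above the minimum at the reactant end of the path at B3LYP-D3(BJ)/def2-SVP in the gas phase. Beside it stands a 12.7 kcal/mol barrier in electronic energy above the minimum at the reactant end of the path at ωB97M-V/def2-TZVP//B3LYP-D3(BJ)/def2-SVP in the gas phase.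

Keep watching Si7 on its way to C9. What remains of Si7-C2 further along, and what has become of Si7-C9? At 98% of the stretch of the path in which the bonds change the electronic energy at B3LYP-D3(BJ)/def2-SVP in the gas phase is 2.7 kcal/mol above the minimum at the reactant end of the path, with Si7-C9 at 1.94 Å (bond order 0.77), Si7-C2 at 2.58 Å (0.07). The point at 98% of that stretch is not the path's end: its energy stands 2.6 kcal/mol above the minimum at the product end of the path. The calculation gives a 0.1 kcal/mol reaction energy in electronic energy between the minima at the two ends of the path at B3LYP-D3(BJ)/def2-SVP in the gas phase.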